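Bonds to make in `C/[N:8]=[N+:6](\C)[N-:3]C1CC1.C[C:5]#[CH:4]>>C[N:8]1[N:6](C)[N:3](C2CC2)[C:5](C)=[CH:4]1`: N8-C4 and N3-C5. The step drawn here, read from left to right, is a 1,3-dipolar cycloaddition of an azimine to an alkyne. The azimine `C/[N:8]=[N+:6](\C)[N-:3]C1CC1` is an open chain of three nitrogens, N8, N6 and N3, with N8 double-bonded to N6. N8 carries a methyl group. N6 carries another methyl group and the formal positive charge. N3 carries a cyclopropyl group and the formal negative charge. The alkyne `[CH:4]#[C:5]C` has its triple bond between C4 and C5, with a hydrogen on C4 and a methyl group on C5. The hydrogen-bearing alkyne carbon ends up on N8, the methyl-bearing chain end, and the methyl-bearing alkyne carbon ends up on N3, the cyclopropyl-bearing chain end. N8-N6 drops to a single bond and C4-C5 drops to a double bond. The product `C[C:5]1=[CH:4][N:8](C)[N:6](C)[N:3]1C1CC1` is a five-membered ring of N8, N6, N3, C5 and C4, and it has no formal charges. Each ring nitrogen in it is bonded to three atoms. Every barrier is taken from the separated molecules; barriers are told in electronic energy, at B3LYP-D3(BJ)/def2-SVP; every structure stays as optimised in the gas phase; a solvent model changes the energy alone. For this step a barrier of 13.2 kcal/mol in the gas phase stands beside one of 15.5 kcal/mol in a conductor-like polarizable continuum model of toluene; the shift with the change of medium is +2.3 kcal/mol. Taking the 406 counted steps of the class together, the median shift of the barrier is +2.0 kcal/mol; eight of ten lie between +0.8 kcal/mol and +3.3 kcal/mol; this step belongs to those counted and lies within that span. With a further step of the class in view, to get the barrier in the conductor-like model of toluene, add 2.0 kcal/mol to the one in the gas phase; the margin that goes with the estimate is 1.3 kcal/mol, the farthest that the span runs from its median; the margin speaks of the shift alone and leaves open whether the continuum model is right; at 1.3 kcal/mol the margin is over half of the median's 2.0 kcal/mol: the rule says which way the barrier shifts rather than how far. This step's barrier by the rule is 13.2 kcal/mol plus 2.0 kcal/mol, which is 15.2 kcal/mol, and the calculation in the conductor-like model of toluene has 15.5 kcal/mol, and that leaves 0.3 kcal/mol, inside the margin; without the 2.0 kcal/mol of the rule the gap is 2.3 kcal/mol.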